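Two bonds have to change on this board, one made and one broken, so let us draw the ethyl case and look at them: `[Cl-:2].C[CH2:5][N+:4](C)(C)C>>C[CH2:5][Cl:2].C[N:4](C)C`. Cl2-C5 forms and C5-N4 breaks, in the same step as drawn. The anion `[Cl-:2]` comes in at C5, the carbon attached to N4, and N4 leaves with its three methyl groups as `C[N:4](C)C`. The other product is `C[CH2:5][Cl:2]`. As drawn, N4 carries a positive charge and Cl2 a negative one on the left, and both are neutral on the right, so two ions become two neutral molecules.

All four members share that change. What differs is the group on N4, and we can read the difference straight from the cations. Let us write them in a row: `C[CH2:5][N+:4](C)(C)C`, `C[N+:4](C)(C)[CH2:5]c1ccc(F)cc1`, `C#C[CH2:5][N+:4](C)(C)C` and `C[N+:4](C)(C)[CH2:5]c1ccc(C#N)cc1`. The three methyl groups on N4 stay the same throughout, and C5 is a methylene carbon each time. The variation lies in what C5 carries. In the ethyl member, C5 bears a methyl group, with single bonds all around it. In the propargyl member, C5 bears the end of a carbon-carbon triple bond. In the 4-fluorobenzyl and 4-cyanobenzyl members, C5 is bonded directly to a benzene ring, and the fluorine or the cyano group stands on the ring carbon opposite that bond.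

That gives us three groups as drawn: a saturated neighbour, a triple-bonded neighbour and a ring neighbour, with the ring pair differing at a position remote from C5. How high is the climb to the saddle point in each member? And which other quantity changes from member to member alongside it?

Before we come to any energies, we agree on how to read them: unless the sentence names something else, read every energy as electronic energy at ωB97M-V/def2-TZVP on geometries from B3LYP-D3(BJ)/ma-def2-SVP (with p functions on hydrogen) in a conductor-like polarizable continuum model of acetonitrile and every barrier as measured from the separated molecules; the geometries were optimised in that medium too. Now we put the four climbs side by side, in rising order of the barrier in electronic energy above the separated molecules at ωB97M-V/def2-TZVP//B3LYP-D3(BJ)/ma-def2-SVP (with p functions on hydrogen) in a conductor-like polarizable continuum model of acetonitrile: the 4-cyanobenzyl member, 28.6 kcal/mol, and the 4-fluorobenzyl member, 29.1 kcal/mol, about the same; the propargyl member, 31.7 kcal/mol; the ethyl member, 34.1 kcal/mol. Across the series we have a range of 5.5 kcal/mol between the lowest and the highest value of the barrier in electronic energy above the separated molecules at ωB97M-V/def2-TZVP//B3LYP-D3(BJ)/ma-def2-SVP (with p functions on hydrogen) in a conductor-like polarizable continuum model of acetonitrile in the series. Beside it we write a range of 7.0 kcal/mol between the lowest and the highest value of the barrier in electronic energy above the separated molecules at B3LYP-D3(BJ)/ma-def2-SVP (with p functions on hydrogen) in a conductor-like polarizable continuum model of acetonitrile in the series.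

We take the other quantities one at a time, beginning with the overall energy change of the reaction. In rising order of the reaction energy in electronic energy between the separate, relaxed molecules of the two sides at ωB97M-V/def2-TZVP//B3LYP-D3(BJ)/ma-def2-SVP (with p functions on hydrogen) in a conductor-like polarizable continuum model of acetonitrile: the 4-cyanobenzyl member, 18.8 kcal/mol, and the ethyl member, 19.6 kcal/mol, and the propargyl member, 19.7 kcal/mol, and the 4-fluorobenzyl member, 19.8 kcal/mol, about the same.

Next we look inside the transition states, and we fix our terms for doing so: the charges are IAO charges and the bond orders are of Wiberg's kind, in the IAO basis, at B3LYP-D3(BJ)/ma-def2-SVP (with p functions on hydrogen). How far have Cl2-C5 and C5-N4 come by that point? The transition state is late in all four members. Taking the members in turn, on average the two forming and breaking bonds stand at 62% of their change in bond order at the transition state of the ethyl member, and on average the two forming and breaking bonds stand at 67% of their change in bond order at the transition state of the 4-fluorobenzyl member. For the remaining pair, on average the two forming and breaking bonds stand at 65% of their change in bond order at the transition state of the propargyl member, and on average the two forming and breaking bonds stand at 65% of their change in bond order at the transition state of the 4-cyanobenzyl member.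

How evenly do the two bonds share that change? We read a synchronicity of 0.85 at the transition state of the ethyl member and a synchronicity of 0.82 at the transition state of the 4-fluorobenzyl member. The other two carry a synchronicity of 0.85 at the transition state of the propargyl member and a synchronicity of 0.84 at the transition state of the 4-cyanobenzyl member.

A further quantity is still open: where does the charge sit on the atoms in the middle of the event? Cl2 arrives as the anion, so we start there. The optimised structures show Cl2 with a charge of -0.61 e at the transition state of the ethyl member and Cl2 with a charge of -0.58 e at the transition state of the 4-fluorobenzyl member. Beside these stand Cl2 with a charge of -0.55 e at the transition state of the propargyl member and Cl2 with a charge of -0.57 e at the transition state of the 4-cyanobenzyl member. Then we move to the carbon between the incoming and the departing atom. Here the calculation has C5 with a charge of -0.06 e at the transition state of the ethyl member and C5 with a charge of -0.10 e at the transition state of the 4-fluorobenzyl member. The remaining two members have C5 with a charge of -0.12 e at the transition state of the propargyl member and C5 with a charge of -0.10 e at the transition state of the 4-cyanobenzyl member.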